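`[Ni:4]([CH2:2][CH2:5]c1c(cc(cc1)N1C(C2=C(C1=O)CCCC2)=O)C(OCCC)=O)(<-[P:6](C(C)(C)C)(C(C)(C)C)C(C)(C)C)[Br:1]`

Start with what stays the same on both sides of the step: C2 and C5 stay bonded to each other, P6 and Br1 stay on Ni4, and the benzene ring on C5 keeps its propyl ester and its fused imide. Here is the step.

`[Ni:4]([CH2:2][CH2:5]c1c(cc(cc1)N1C(C2=C(C1=O)CCCC2)=O)C(OCCC)=O)(<-[P:6](C(C)(C)C)(C(C)(C)C)C(C)(C)C)[Br:1]>>[NiH:4]<-1(<-[P:6](C(C)(C)C)(C(C)(C)C)C(C)(C)C)([Br:1])<-[CH2:2]=[CH:5]1c1c(cc(cc1)N1C(=O)C2CCCCC=2C1=O)C(=O)OCCC`

An arrow shows a ligand atom that lends electrons to the metal, and neighbouring carbons with arrows are held side-on as one unit. Both geometries and energies stem from a neural network potential named OrbMol v2. What sits on the metal? In the starting complex Ni4 carries tri-tert-butylphosphine and bromide. At the start H5 and C5 are held by Ni4 in an agostic contact, which the drawing does not show. Where do you look for the change, then? In the drawing Ni4-H5 forms, and C5-H5 breaks; C5 joins Ni4 as part of the bound alkene. The step is the loss of a beta hydrogen from a nickel alkyl to the metal. At the start C2 stands across Ni4 from P6, at the end the former H5 from Br1, and no rearranged form was examined. The complex was taken as a singlet throughout.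

The forecaster saw the structures, the type of step, the method and a remark on the start, but no number. It reasoned that H5 already leaned on the metal, with much of the cost of bringing it over paid, and that only a short slide from C5 to Ni4 remained. A nickel hungry for electrons, with few firm ligands, was taken to pull hydride readily, which pointed to a cheap climb. Bromide was judged a weak ligand that left the forming bond to hydride little competition, while the tert-butyl groups on the phosphine were thought to press on the product and lift its energy a little. The aryl group on C5 was credited with helping the late saddle and the product by sharing electrons with the forming alkene, though the ester beside it turned the ring away and cut that gain, and the imide, drawing electrons off, made the alkene a better acceptor. It judged that trading the C5-H5 bond and the Ni4-C2 bond for a nickel hydride and a held alkene came out balanced, a little uphill from the start. At the saddle it pictured Ni4-H5 as almost formed, a little stretched beside a finished hydride bond.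

Now to the calculation. How far has H5 travelled at the top of the barrier? At the top of the barrier Ni4-H5 is 1.44 Å; it is 1.64 Å in the starting form and 1.43 Å in the final form. For Ni4-H5 at the saddle the guess stood at 1.49 Å, 0.05 Å too long. What of the bond that H5 leaves? C5-H5 is 1.22 Å in the starting form. The saddle-point length of C5-H5 is left out, as the method fixes it less well. And the carbons around the metal? In the starting form Ni4-C5 measures 2.14 Å. Ni4-C2 goes from 1.89 Å in the starting form to 2.03 Å at the top of the barrier. C2-C5 runs from 1.47 Å in the starting form to 1.39 Å at the top of the barrier and to 1.36 Å in the final form. And the ligands that stay on? At the top of the barrier Ni4-P6 stands at 2.24 Å; it is 2.33 Å in the starting form and 2.18 Å in the final form. Ni4-Br1 passes from 2.31 Å through 2.36 Å at the top of the barrier to 2.38 Å.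

Now for the energies. OrbMol v2 aims to copy ωB97M-V/def2-TZVPD, and a small network taught at that level on similar steps corrected the electronic energies. Zero-point energy is missing from the electronic energies, while a hydrogen moves in this step. The zero is the first minimum, in gas-phase electronic energy. The path passes through a saddle point 2.4 kcal/mol above the start. The barrier belongs to a single starting conformer. The guess of 7.0 kcal/mol for the barrier proved 4.6 kcal/mol too high. The end lies 1.0 kcal/mol above the start. On the end minus the start the forecaster said 3.0 kcal/mol, which is 2.0 kcal/mol too high. And how deep is the well of the final form? With zero-point energy the reverse barrier lies under one kcal/mol. In one direction, forward or back, the barrier lies near the method's error.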